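`C=C/[CH:9]=[N+:8](/C)[O-:5].N#C/[CH:6]=[CH:2]/C#N`

I start with what is drawn. C9 carries a vinyl group and a double bond to N8. N8 carries a methyl group and O5, with the positive charge on N8 and the negative charge on O5. C6 and C2 are joined by a double bond, and each carries one cyano group. I write the step out: `C=C/[CH:9]=[N+:8](/C)[O-:5].N#C/[CH:6]=[CH:2]/C#N>>C=C[C@H:9]1[N:8](C)[O:5][C@@H:2](C#N)[C@@H:6]1C#N`. The step drawn here, read from left to right, is a 1,3-dipolar cycloaddition of a nitrone to an alkene. Two bonds form, C9-C6 and O5-C2, so a five-membered ring closes through C9, N8, O5, C2 and C6. C9-N8 drops to a single bond. C6-C2 drops to a single bond.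

What would one expect from these structures? A conjugated nitrone with a high-lying occupied orbital should meet an alkene with a low-lying empty one. The forecaster reasoned that the small gap between those orbitals should lower the barrier. It expected the cyano groups to stabilise the negative charge building on the alkene carbons. Lost vinyl conjugation should offset a small part of that activation. Trading two pi bonds for two sigma bonds should release plenty of energy. The forecaster judged that lost conjugation and the new five-membered ring would reduce that driving force.

Now I need an energy, and I fix the convention. The setting, unless another is named: electronic energy, ωB97M-V/def2-TZVP//B3LYP-D3(BJ)/def2-SVP, the gas phase, with a barrier measured from the separated molecules. The calculation gives a 6.5 kcal/mol barrier at ωB97M-V/def2-TZVP//B3LYP-D3(BJ)/def2-SVP in the gas phase, in electronic energy, above the separated molecules. The blind forecast of 13.0 kcal/mol for the barrier in electronic energy above the separated molecules at ωB97M-V/def2-TZVP//B3LYP-D3(BJ)/def2-SVP in the gas phase turned out 6.5 kcal/mol too high.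

Where else can I start the count? A second start gives a 15.7 kcal/mol barrier at ωB97M-V/def2-TZVP//B3LYP-D3(BJ)/def2-SVP in the gas phase, in electronic energy, above the complex of the two partners. I turn to the geometry's own level for the distance between the two zeros. Counted from the complex of the two partners the barrier in electronic energy at B3LYP-D3(BJ)/def2-SVP in the gas phase is 11.7 kcal/mol higher than counted from the separated molecules. One caution: in a basis of this size each partner borrows the other's basis functions once the two are close, which lowers the complex and the transition state by a few kcal/mol against the separated molecules (basis-set superposition).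

Next I keep the geometries and change the level. On the geometries optimised at B3LYP-D3(BJ)/def2-SVP, the saddle point's and those of the minima on both sides, the barrier in electronic energy above the separated molecules in the gas phase comes to 5.0 kcal/mol at B3LYP-D3(BJ)/def2-SVP, 2.6 kcal/mol at M06-2X/6-31G(d), 4.4 kcal/mol at ωB97X-D/def2-SVP and 6.5 kcal/mol at ωB97M-V/def2-TZVP. I compare two of these with the geometry's own level, one at a time. From B3LYP-D3(BJ)/def2-SVP to M06-2X/6-31G(d)//B3LYP-D3(BJ)/def2-SVP the barrier, counted from the separated molecules, falls by 2.4 kcal/mol; both barriers are in electronic energy in the gas phase. From B3LYP-D3(BJ)/def2-SVP to ωB97X-D/def2-SVP//B3LYP-D3(BJ)/def2-SVP the barrier, counted from the separated molecules, moves by 0.6 kcal/mol: the two values count as about the same; both barriers are in electronic energy in the gas phase.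

Where does the step lead? The path ends with a -15.2 kcal/mol reaction energy at ωB97M-V/def2-TZVP//B3LYP-D3(BJ)/def2-SVP in the gas phase, in electronic energy, between the minima at the two ends of the path. The same path has a -3.7 kcal/mol reaction energy at B3LYP-D3(BJ)/def2-SVP in the gas phase, in electronic energy, between the minima at the two ends of the path. The step shows a -28.0 kcal/mol reaction energy at ωB97M-V/def2-TZVP//B3LYP-D3(BJ)/def2-SVP in the gas phase, in electronic energy, between the separate, relaxed molecules of the two sides. The blind forecast of -27.0 kcal/mol for the reaction energy in electronic energy between the separate, relaxed molecules of the two sides at ωB97M-V/def2-TZVP//B3LYP-D3(BJ)/def2-SVP in the gas phase turned out 1.0 kcal/mol too high, which counts as a hit.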